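What happens to the bonds in `FC(F)(F)[C:6]1=[C:1](c2ccco2)[C@H:9]2CC[C@@H:2]1[C:8]2=[O:7]>>[O+:7]#[C-:8].FC(F)(F)[C:6]1=[CH:2]CC[CH:9]=[C:1]1c1ccco1`, how far has each come at the transition state, and how high is the barrier?

The carbonyl carbon C8, double-bonded to O7, bridges C9 and C2. C9 is attached to C1, which bears the furyl group; C2 is attached to C6, which bears the trifluoromethyl group. C1 and C6 share the double bond of the reactant, and a chain of two methylene groups links C9 to C2 on the other side. The groups on C1 and C6 differ, so the two bonds to C8 are inequivalent as drawn.

The step drawn here, read from left to right, is a cheletropic loss of carbon monoxide from a cyclic ketone to a diene.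

C9-C8 and C2-C8 break. C9-C1 and C6-C2 each rise to a double bond, C8-O7 rises to a triple bond, and C1-C6 drops to a single bond. C8 and O7 leave as carbon monoxide. The ring left behind in `FC(F)(F)C1=CCCC=C1c1ccco1` has six members.

How far do the two inequivalent bonds stretch on the way to the saddle point? The reactant has C9-C8 at 1.55 Å at the reactant end of the path and C2-C8 at 1.54 Å. The optimised saddle point, with a single imaginary frequency of 466i cm-1, has C9-C8 at 2.10 Å and C2-C8 at 2.14 Å at the transition state.

Has one of them come further in electronic terms? Here, by bond order is meant the Wiberg bond order in the IAO basis, by charge the IAO charge, at B3LYP-D3(BJ)/def2-SVP. C9-C8 has made 57% of its change in bond order at the transition state, and C2-C8 has made 60% of its change in bond order. C2-C8 and C9-C8 are about equally far along at the transition state.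

What has become of the carbon framework at this point? The structure shows a C9-C1 bond order of 1.33 at the transition state, a C6-C2 bond order of 1.39 and a C1-C6 bond order of 1.30. The departing unit has a C8-O7 bond order of 2.26.

And the charge on the carbon that leaves? C8 carries 0.40 e on C8 at the reactant end of the path and 0.20 e on C8 at the transition state.

Where does this saddle point lie between the two ends? This is a central transition state, and along the path the bonds change in one stage.

How high is the climb to it? Now the energies: what follows is electronic energy at ωB97M-V/def2-TZVP on geometries from B3LYP-D3(BJ)/def2-SVP in the gas phase, with each barrier counted from the minimum at the reactant end of the path, wherever nothing else is named. The calculation gives a barrier of 39.3 kcal/mol in electronic energy above the minimum at the reactant end of the path at ωB97M-V/def2-TZVP//B3LYP-D3(BJ)/def2-SVP in the gas phase.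

Where does the step end? The two products stand at a reaction energy that comes to 7.0 kcal/mol in electronic energy between the minima at the two ends of the path at ωB97M-V/def2-TZVP//B3LYP-D3(BJ)/def2-SVP in the gas phase.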